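`N[c:5]1[nH][o:3][c:2](=[O:8])[cH:7]1>>N[C@:5]1([CH:7]=[C:2]=[O:8])N[O:3]1` As drawn, a five-membered ring holding adjacent nitrogen and oxygen atoms, a ring carbonyl group and an amino-bearing carbon turns into a three-membered ring of carbon, nitrogen and oxygen with a ketene side chain; C5-O3 forms and C2-O3 breaks. Which has come furthest at the transition state, the bond between the ring oxygen and the carbonyl carbon or the new bond between that oxygen and the amino-bearing carbon?

In the order reactant end of the path, transition state, product end, the bonds that change have these Wiberg orders (IAO basis, at B3LYP-D3(BJ)/def2-SVP): C5-O3 0.05, 0.39, 0.88; C2-O3 0.93, 0.24, 0.01; C5-C7 1.53, 1.08, 0.98; C2-C7 1.12, 1.52, 1.67; C2-O8 1.77, 2.03, 2.09. Both of these bonds end at the ring oxygen, and at the transition state C2-O3, which breaks, has gone through 75% of its change in bond order, the most among the bonds that form or break, and C5-O3, which forms, through 41%, the least.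

Again reactant end, transition state, product end of the path: the labelled atoms' IAO charges, at B3LYP-D3(BJ)/def2-SVP, in e: C5 0.24, 0.39, 0.42; C7 -0.35, -0.41, -0.40; C2 0.48, 0.48, 0.47; O3 -0.27, -0.48, -0.37; O8 -0.44, -0.28, -0.25. O3 is the ring oxygen, bonded to the ring nitrogen on both sides of the drawing, and of the three places it is at the transition state that O3 is most negative: by 0.21 e against the reactant end of the path, by 0.11 e against the product end. O8 is the carbonyl oxygen that becomes the ketene oxygen, and C5 is the carbon that bears the amino group and sits next to the ring nitrogen; the two largest shifts toward positive charge among the labelled atoms on the way to the transition state are O8's and C5's: 0.16 e and 0.15 e. Summed without regard to sign, the charge on the labelled atoms is larger at the transition state than at either end of the path. Reactant end of the path, transition state, product end: in that order, the sum of the Wiberg orders of the changing bonds that end at one atom: O3 (C5-O3 and C2-O3): 0.98, 0.63, 0.89, the transition state's the lowest of the three; C5 (C5-O3 and C5-C7): 1.58, 1.47, 1.86, the transition state's the lowest of the three. Where a labelled atom with two or more changing bonds is more negative at the transition state than at either end of the path, the sum of these bonds' orders is lowest at the transition state, by 0.10 or more against both ends, in 95 of every 100 such atoms in the steps computed for this set as this one was, neither lowest nor highest by that much in 5, and highest in 0; O3 belongs to the 95 with the lowest sum at the transition state. For the passage of O3 from the carbonyl carbon to the amino-bearing carbon the calculation gives a barrier in electronic energy above the minimum at the reactant end of the path at ωB97M-V/def2-TZVP//B3LYP-D3(BJ)/def2-SVP in the gas phase that comes to 63.9 kcal/mol.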